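Both sides of this step carry the same benzyl group, the same phenyl-substituted tetrazole at the end of the other chain, and the same ruthenium with the same ring and chelate on it. Here is the step, with the ketone and the ruthenium hydride complex going to the alcohol and the ruthenium amido complex: `c1ccc(C[C:4](CCc2nnnn2-c2ccccc2)=[O:3])cc1.[RuH:6]<-1<-2<-3<-4<-5<-6([N](CC[NH2:5]6)S(c6ccc(C)cc6)(=O)=O)<-[cH]6[cH]5[cH]4[cH]1[cH]2[cH]36>>c1ccc(C[C@H:4](CCc2nnnn2-c2ccccc2)[OH:3])cc1.[Ru:6]<-1<-2<-3<-4<-56(<-[cH]7[cH]5[cH]4[cH]3[cH]1[cH]72)[NH:5]CC[N]6S(=O)(c1ccc(C)cc1)=O`

What happens here is the reduction of a carbonyl group by a ruthenium hydride and the amine bound beside it. The ligands of Ru6 at the start include benzene and a tosylated ethylenediamine. The energies and coordinates are those of OrbMol v2, which is a neural network potential.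

Now for the drawing itself. The chelate holds Ru6 through both of its nitrogens, one carrying the sulfonyl group and the other being the amine N5. H6 is the hydride on Ru6, and H5 is the amine hydrogen on N5. On the ketone side, C4 carries the benzyl group, the tetrazole chain and O3. As the drawing has it, C4-H6 and O3-H5 form, and Ru6-H6 and N5-H5 break. On the end side, C4 is a stereocentre, holding the benzyl group, the chain, O3 and the former H6. This is one step of the cycle, from a complex taken as formed.

The drawing leaves a few things open. Do H6 and H5 travel as a pair, or does H6 go first? How far along is each one at the top of the path? Do the alcohol and the metal complex stay together once both hydrogens have crossed? And what does the whole step cost?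

Now the shape, point by point. Bond lengths at the start and the end are left out, as too few were checked. That leaves the transition state, which I read one hydrogen at a time. Take the hydride first. C4-H6 is 1.20 Å in the transition structure, and Ru6-H6 is 1.89 Å at the saddle point. Then the proton. O3-H5 measures 1.29 Å at the saddle, and at the transition state N5-H5 comes to 1.21 Å. Next come the angles along each transfer. The angle Ru6-H6-C4 is 154° in the transition state, and the angle N5-H5-O3 is 168° at the saddle point. The frame around them comes after that. O3-C4 is 1.34 Å at the saddle point, and at the transition state Ru6-N5 stands at 2.07 Å. The hydride still bridges metal and carbon at the transition state, nearer to carbon, while the proton is on the move. The path runs through to the alcohol, and it is less sure that no ion pair, with the hydride alone moved, lies on the way behind a saddle point of its own.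

OrbMol v2 approximates ωB97M-V/def2-TZVPD, and a small network trained at that level on like steps corrected the electronic energies. The two molecules lie together as one complex at the start and at the end. On to the energies. Energies are gas-phase electronic energy, measured from the starting minimum. The path passes over a saddle point 15.7 kcal/mol above the start. Just one starting conformer and arrangement of the partners was followed. Counted from the start, the final form is 8.2 kcal/mol higher. Zero-point energy is missing from the electronic energies, while a hydrogen moves in this step.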